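In `C[C:2](=[O:6])[C:1](=[C:10]=[O:4])c1ccccn1` the carbon C1 carries a 2-pyridyl ring, and in `C[C:2](=[O:6])[C:1](=[C:10]=[O:4])c1ccco1` it carries a 2-furyl ring. The rest of the two molecules is drawn alike. C1 is bonded to C2, which holds a methyl group and the carbonyl oxygen O6, and to C10, the ketene carbon that holds O4. The partner in both members is `C[C:7](=[O:3])C(F)(F)F`, whose carbon C7 holds a methyl group and a trifluoromethyl group and whose oxygen is O3.

Where does the varied ring stand relative to the new bonds? Two bonds form, O6-C7 and C10-O3, and they close a ring. The varied ring sits on C1, an atom next to C10 and to C2 that forms no new bond itself.

What might the ring do to the barrier? From the structures one would expect the approach of O6 to C7 to decide the barrier. The forecaster reasoned that any push of density from C1 through C2 onto O6 should lower this barrier. To the forecaster the 2-furyl ring was a donor that would feed density toward O6. The forecaster expected the 2-pyridyl ring to pull density away from C1 and to leave O6 less nucleophilic. The forecaster concluded that the 2-furyl member would have the lower barrier, and it guessed the width of the gap between the two.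

For the energies that come next, unless something else is named, an energy here is an electronic energy at ωB97M-V/def2-TZVP on geometries from B3LYP-D3(BJ)/def2-SVP in the gas phase, and a barrier is counted from the separated molecules. As to the ranking of the two members, the blind forecast that the 2-furyl member would have the lower barrier holds: the barrier in electronic energy above the separated molecules at ωB97M-V/def2-TZVP//B3LYP-D3(BJ)/def2-SVP in the gas phase for the 2-pyridyl member, 8.3 kcal/mol, is higher than that for the 2-furyl member, 4.0 kcal/mol. The blind forecast of 1.5 kcal/mol for the gap by which the 2-furyl member would lie below the other, both barriers taken in electronic energy above the separated molecules at ωB97M-V/def2-TZVP//B3LYP-D3(BJ)/def2-SVP in the gas phase, came out 2.8 kcal/mol too small. In the calculation, with the 2-furyl ring in place of the 2-pyridyl ring on C1, the barrier in electronic energy above the separated molecules at ωB97M-V/def2-TZVP//B3LYP-D3(BJ)/def2-SVP in the gas phase of the 2-furyl member lies 4.3 kcal/mol below that of the 2-pyridyl member.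

How do the two forming bonds stand at each saddle point? The charges are IAO charges and the bond orders are of Wiberg's kind, in the IAO basis, at B3LYP-D3(BJ)/def2-SVP. At the transition state of the 2-pyridyl member, O6-C7 and C10-O3 are about equally far along, and at the transition state of the 2-furyl member, O6-C7 and C10-O3 are about equally far along. The transition state is early in both members. Side by side, the two members are about the same in the mean share of their change in bond order that the two forming bonds have made, the charge on O6, the charge on C10, the charge on C7, the charge on O3 and the synchronicity, all at the transition state.

Where does the step end? Both members close to a ring product, `CC1=C(c2ccccn2)C(=O)O[C@](C)(C(F)(F)F)O1` and `CC1=C(c2ccco2)C(=O)O[C@](C)(C(F)(F)F)O1`. The reaction energy in electronic energy between the separate, relaxed molecules of the two sides at ωB97M-V/def2-TZVP//B3LYP-D3(BJ)/def2-SVP in the gas phase for the 2-furyl member, -31.8 kcal/mol, is lower than that for the 2-pyridyl member, -28.7 kcal/mol.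

One last question concerns the level of theory behind the barriers. The barrier in electronic energy above the separated molecules at B3LYP-D3(BJ)/def2-SVP in the gas phase for the 2-pyridyl member, 4.1 kcal/mol, is higher than that for the 2-furyl member, -0.1 kcal/mol.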